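Bromine sits directly on a reacting carbon in each partner: `Br[C:8]#[N+:1][O-:2].O=C[C:3](Br)=[CH2:9]>>O=C[C@@:3]1(Br)[O:2][N:1]=[C:8](Br)[CH2:9]1`. As drawn, from left to right, this step is a 1,3-dipolar cycloaddition of a nitrile oxide to an alkene. On the left stands the nitrile oxide, a chain of three atoms, C8, N1 and O2, with a triple bond between C8 and N1 and a single bond between N1 and O2. C8 carries a bromine as its one substituent. N1 bears a positive formal charge and O2 a negative one, and the molecule as a whole is neutral. The alkene has C3 and C9 at its double bond, and the two ends differ as drawn. C9 is a bare methylene end with two hydrogens. C3 carries a bromine and a formyl group, whose aldehyde carbon is bonded directly to C3.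

Two bonds form. C8-C9 joins the carbon end of the nitrile oxide to the methylene end of the alkene, and O2-C3 joins the oxygen end to the carbon bearing the bromine and the formyl group. C8-N1 drops to a double bond, and C9-C3 drops to a single bond. Both bromines stay in place, and the formyl group stays as drawn. The product has a new ring of five atoms, made up of O2, N1, C8, C9 and C3, and the formal charges on N1 and O2 are gone. C8 now bears its bromine, a double bond to N1 and a single bond to C9. C3 is a saturated carbon with four different groups, namely bromine, the formyl group, O2 and C9, and the drawing gives it one definite handedness.

Geometries from B3LYP-D3(BJ)/def2-SVP; on them electronic energies in the gas phase, barriers from the separated molecules. +2.7 kcal/mol: by so much this step's barrier moves from B3LYP-D3(BJ)/def2-SVP, 2.3 kcal/mol, to B3LYP-D3(BJ)/def2-TZVP, 5.0 kcal/mol. Among the 1,455 steps of its class computed alike the median move is +2.9 kcal/mol; between +2.1 kcal/mol and +4.0 kcal/mol lie eight of ten: this step lies inside that span. The barrier at B3LYP-D3(BJ)/def2-SVP with the class's median added came within 1.1 kcal/mol of the barrier at B3LYP-D3(BJ)/def2-TZVP in eight of ten or more of these steps: allow for as much on a next step of the class. For this step the sum is 5.2 kcal/mol and the barrier at B3LYP-D3(BJ)/def2-TZVP 5.0 kcal/mol: 0.2 kcal/mol apart, within the allowance; with nothing added the two barriers lie 2.7 kcal/mol apart; this step is itself among the 1,455 steps counted.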